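A: Here is the first sight of it: `CC[C@:5](CC(=O)C(F)(F)F)([CH2:6]C)[S@@:9](C)=[O:2]>>CC/[C:5](CC(=O)C(F)(F)F)=[CH:6]/C.C[S:9][OH:2]`. The forecaster reasoned that O2 would reach back to H6 on C6.

B: As drawn, from left to right, this step is a sulfoxide syn elimination. What has to change on the way across?

A: H6-C6 breaks, H6-O2 forms, C5-S9 breaks, S9-O2 drops to a single bond and C6-C5 rises to a double bond. C5 carries S9, C6, an ethyl group and a methylene group bound to the trifluoroacetyl carbon. C6 carries a methyl group, H6 and C5. S9 carries a methyl group, O2 and C5. On the product side, C5 and C6 share the double bond, and O2 stays on S9 with H6 now attached to it.

B: What did those structures say about the height of the climb?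

A: The forecaster reasoned that C5-S9 would be weakened already in the reactant, given the substitution at C5. It reasoned that the trisubstituted alkene would stabilise the developing double bond. It thought that a hydrogen on a secondary carbon would be a reasonably good donor. The trifluoroacetyl group should slightly stabilise negative character at C5. The forecaster concluded that all of this would bring the barrier below that of a simple unbranched alkyl sulfoxide.

B: And the bonds at the saddle point?

A: The forecaster expected C5-S9 to be stretched beyond its normal length and still unbroken. It pictured H6 sitting between C6 and O2 with H6-C6 extended.

B: And the overall look of that point?

A: The forecaster judged that breaking and forming would be balanced. It concluded that the transition state would be central.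

B: Now the calculation. Where does the bond to sulfur stand?

A: The optimised structures have a C5-S9 distance of 1.95 Å at the reactant end of the path, then a C5-S9 distance of 2.51 Å at the transition state. The forecast of 2.32 Å for C5-S9 came out 0.19 Å too short.

B: How does H6 sit at the saddle point?

A: Its old bond starts from an H6-C6 distance of 1.10 Å at the reactant end of the path and stands at an H6-C6 distance of 1.31 Å at the transition state. The forecast of 1.40 Å for H6-C6 came out 0.09 Å too long, which counts as a hit. Toward oxygen, the saddle point has an H6-O2 distance of 1.29 Å, and the path ends with an H6-O2 distance of 0.98 Å at the product end of the path.

B: What motion carries the system over the saddle point?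

A: The structure has a single imaginary frequency of 1017i cm-1. H6-O2 makes up 53% of the stretching of the three forming and breaking bonds in the imaginary mode, and H6-C6 makes up 47% of the stretching of the three forming and breaking bonds in the imaginary mode. C5-S9 makes up 0% of the stretching of the three forming and breaking bonds in the imaginary mode.

B: What about bond orders and charges?

A: Charges are IAO charges and bond orders are Wiberg bond orders in the IAO basis, at B3LYP-D3(BJ)/def2-SVP. The saddle point holds a bond order of 0.40 for H6-O2 at the transition state, a bond order of 0.48 for H6-C6 and a bond order of 0.35 for C5-S9. Beside these stands a bond order of 1.32 for C6-C5. On sulfur the path starts with a charge of 0.98 e on S9 at the reactant end of the path and the saddle point carries a charge of 0.60 e on S9 at the transition state. On oxygen the same two points carry a charge of -0.88 e on O2 at the reactant end of the path and a charge of -0.70 e on O2 at the transition state.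

B: Put each bond on its way from one end to the other.

A: H6-O2 has covered 49% of the way to its product bond order, and H6-C6 has covered 48% of the way to its product bond order. C5-S9 has covered 54% of the way to its product bond order. On average the three forming and breaking bonds stand at 50% of their change in bond order. Concerning the look of the saddle point, the blind forecast that the transition state would be central holds: this is a central transition state. Along the path the bonds change in one stage.

B: Now the energies. What is the convention?

A: Unless the sentence names something else, read every energy as electronic energy at ωB97M-V/def2-TZVP on geometries from B3LYP-D3(BJ)/def2-SVP in the gas phase and every barrier as measured from the minimum at the reactant end of the path. The two ends of the path are separated by a 2.2 kcal/mol reaction energy between the minima at the two ends of the path, in electronic energy at ωB97M-V/def2-TZVP//B3LYP-D3(BJ)/def2-SVP in the gas phase.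

B: What does a surrounding medium do to the climb?

A: The barrier, counted from the reactant at its lowest located minimum, rises by 1.5 kcal/mol on the way from the gas phase into the SMD (solvation model based on density) continuum model of toluene, at B3LYP-D3(BJ)/def2-SVP, in electronic energy. The barrier, counted from the reactant at its lowest located minimum, rises by 3.6 kcal/mol on the way from the gas phase into the SMD (solvation model based on density) continuum model of acetonitrile, at B3LYP-D3(BJ)/def2-SVP, in electronic energy.

B: And how high is the climb itself, level by level?

A: With the saddle point and the minima on both sides kept as optimised at B3LYP-D3(BJ)/def2-SVP, the barrier in electronic energy above the minimum at the reactant end of the path in the gas phase comes to 18.5 kcal/mol at B3LYP-D3(BJ)/def2-SVP, 25.4 kcal/mol at M06-2X/6-311+G(d,p), 26.4 kcal/mol at M06-2X/6-31G(d), 30.0 kcal/mol at ωB97X-D/def2-TZVP and 30.4 kcal/mol at ωB97M-V/def2-TZVP. The blind forecast of 26.0 kcal/mol for the barrier in electronic energy above the minimum at the reactant end of the path at ωB97M-V/def2-TZVP//B3LYP-D3(BJ)/def2-SVP in the gas phase came out 4.4 kcal/mol too low.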